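The ring of the reacting atoms at the saddle point has six members, and the reaction as drawn shows where they come from: `Cl/[CH:5]=[CH:2]\[CH:1]=[CH2:4].c1coc([CH:9]=[O:8])n1>>Cl[C@@H:5]1[CH:2]=[CH:1][CH2:4][C@@H:9](c2ncco2)[O:8]1`. C5, C2, C1 and C4 are the four carbons of the chain in `[CH2:4]=[CH:1]/[CH:2]=[CH:5]\Cl`, with the chlorine on C5. C9 and O8 are the carbon and the oxygen of the aldehyde group in `O=Cc1ncco1`.

Which bonds have to change on the way round this ring? C4-C9 and C5-O8 are the two new bonds, and they close the ring of the product. In the drawing, C2-C5 drops to a single bond, C4-C1 drops to a single bond, C9-O8 drops to a single bond, and C1-C2 rises to a double bond. As drawn, from left to right, this step is a hetero-Diels-Alder reaction of a diene with a heterodienophile.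

Where do the structures come from? The saddle point and the minima on both sides were optimised at B3LYP-D3(BJ)/def2-SVP, and every other level named below is a single point on those geometries. How high is the barrier at each level? What does the reaction energy come to? And how far does each level stand from the geometry's own?

Start with the barrier. The setting, unless another is named: electronic energy, B3LYP-D3(BJ)/def2-SVP, the gas phase, with a barrier measured from the separated molecules. The step has a barrier of 23.3 kcal/mol in electronic energy above the separated molecules at B3LYP-D3(BJ)/def2-SVP in the gas phase. A single point on the same saddle point brings a barrier of 23.4 kcal/mol in electronic energy above the separated molecules at B3LYP-D3(BJ)/6-31G(d)//B3LYP-D3(BJ)/def2-SVP in the gas phase. Next in line stands a barrier of 25.5 kcal/mol in electronic energy above the separated molecules at M06-2X/6-31G(d)//B3LYP-D3(BJ)/def2-SVP in the gas phase. A further single point yields a barrier of 28.6 kcal/mol in electronic energy above the separated molecules at ωB97M-V/def2-TZVP//B3LYP-D3(BJ)/def2-SVP in the gas phase. The closing one has a barrier of 29.6 kcal/mol in electronic energy above the separated molecules at ωB97X-D/6-311+G(d,p)//B3LYP-D3(BJ)/def2-SVP in the gas phase.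

Now the two ends of the step, in the same order. The geometry's own level shows a reaction energy that comes to -30.4 kcal/mol in electronic energy between the separate, relaxed molecules of the two sides at B3LYP-D3(BJ)/def2-SVP in the gas phase. The first single point delivers a reaction energy that comes to -30.7 kcal/mol in electronic energy between the separate, relaxed molecules of the two sides at B3LYP-D3(BJ)/6-31G(d)//B3LYP-D3(BJ)/def2-SVP in the gas phase. Then comes a reaction energy that comes to -37.5 kcal/mol in electronic energy between the separate, relaxed molecules of the two sides at M06-2X/6-31G(d)//B3LYP-D3(BJ)/def2-SVP in the gas phase. Next stands a reaction energy that comes to -32.6 kcal/mol in electronic energy between the separate, relaxed molecules of the two sides at ωB97M-V/def2-TZVP//B3LYP-D3(BJ)/def2-SVP in the gas phase. The closing single point has a reaction energy that comes to -32.1 kcal/mol in electronic energy between the separate, relaxed molecules of the two sides at ωB97X-D/6-311+G(d,p)//B3LYP-D3(BJ)/def2-SVP in the gas phase.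

That leaves the barrier's distance from level to level. Taking the levels in the same order, set against B3LYP-D3(BJ)/def2-SVP, B3LYP-D3(BJ)/6-31G(d)//B3LYP-D3(BJ)/def2-SVP moves the barrier, counted from the separated molecules, by 0.1 kcal/mol: the two values count as about the same; both barriers are in electronic energy in the gas phase. With the next one, set against B3LYP-D3(BJ)/def2-SVP, M06-2X/6-31G(d)//B3LYP-D3(BJ)/def2-SVP raises the barrier, counted from the separated molecules, by 2.2 kcal/mol; both barriers are in electronic energy in the gas phase. Third in line, set against B3LYP-D3(BJ)/def2-SVP, ωB97M-V/def2-TZVP//B3LYP-D3(BJ)/def2-SVP raises the barrier, counted from the separated molecules, by 5.3 kcal/mol; both barriers are in electronic energy in the gas phase. And for the closing single point, set against B3LYP-D3(BJ)/def2-SVP, ωB97X-D/6-311+G(d,p)//B3LYP-D3(BJ)/def2-SVP raises the barrier, counted from the separated molecules, by 6.3 kcal/mol; both barriers are in electronic energy in the gas phase.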